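Problem: take `C/[CH:1]=[C:9](\C)N.C[CH2:7][CH:2]=O>>C[CH:1]([C:9](C)(N)[CH:2]=O)[CH2:7]C`, in which an enamine and propanal give one molecule. How high is the barrier, and is the transition state early, central or late? Give the answer in the following convention. The energies are electronic energies at B3LYP-D3/TZVP in the gas phase, each side as the set optimised it, each molecule on its own: the energies and the saddle point come from the RGD1 data set, which assigned the saddle point to this reaction with a trained classifier and reports no path followed from it at a DFT level. Ours are the bond orders (Wiberg, IAO basis) and the IAO charges, at B3LYP-D3(BJ)/def2-SVP on the set's geometries.

Solution. Read the structures before anything else. In the enamine `C/[CH:1]=[C:9](\C)N`, C1 and C9 share the double bond, and C9 also carries a methyl group and the amino group. In the aldehyde `C[CH2:7][CH:2]=O`, the methylene carbon C7 is bonded to the carbonyl carbon C2. In the product `C[CH:1]([C:9](C)(N)[CH:2]=O)[CH2:7]C`, C2 is bonded to C9 and C7 is bonded to C1, while C7 and C2 are no longer bonded. So the bookkeeping is this: C7-C1 forms, C2-C9 forms, C7-C2 breaks, and C9-C1 drops to a single bond. The formyl group and the ethyl group of the aldehyde are split apart and added to the two carbons of the double bond. The four reacting atoms C1, C9, C2 and C7 form a ring of four atoms at the transition state.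

What does that ring look like at the saddle point? The optimised structure has lengths of 2.36 Å for C7-C1 and 1.71 Å for C2-C9 and 1.99 Å for C7-C2 at the transition state.

Which of the two new bonds has come further? In bond orders, the bond order of C2-C9 at the transition state, 0.65, is larger than that of C7-C1, 0.26. As shares of the change, C2-C9 stands at 68% of its change in bond order at the transition state, and C7-C1 stands at 26% of its change in bond order.

How far is the breaking bond? Computed, C7-C2 stands at 49% of its change in bond order.

Where does that place the saddle point between the two sides? For the average, the three forming and breaking bonds have made 48% of their change in bond order on average, and the saddle point is central.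

How high is the climb? The calculation gives a 68.4 kcal/mol barrier above the separate reactants.

What does the product side look like in energy? The step has a reaction energy that comes to -13.2 kcal/mol. The way back then has an 81.6 kcal/mol reverse barrier above the product.

In short: a barrier of 68.4 kcal/mol above the separate reactants at B3LYP-D3/TZVP; a central transition state.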